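The ring to keep in mind belongs to `C/[CH:6]=[CH:9]/[CH2:8][O:7]/[CH:2]=[CH:5]\c1cc(F)cc(F)c1>>C[C@H:6]([CH:9]=[CH2:8])[C@@H:5](c1cc(F)cc(F)c1)[CH:2]=[O:7]`: at the saddle point the six atoms C5, C2, O7, C8, C9 and C6 form it, and its shape there is a chair. As drawn, from left to right, this step is a Claisen-type [3,3]-sigmatropic rearrangement of an allyl vinyl or allyl aryl ether, sulfide or amine.

Reading the drawing: O7 sits between C2 and C8. C2 is double-bonded to C5, which carries the difluorophenyl ring. C8 is a methylene joined to C9, and C9 is double-bonded to C6, which carries the methyl group. C5-C6 forms and O7-C8 breaks. C2-O7 rises to a double bond, giving the aldehyde group. C8-C9 rises to a double bond, giving the vinyl group on C6. C5-C2 drops to a single bond, and so does C9-C6.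

The saddle point and the minima on both sides were optimised at B3LYP-D3(BJ)/def2-SVP, and every other level here is a single point on those structures. How high is the barrier at the level of the structures? What does each other level give for the barrier, and what for the reaction energy? By how much does each barrier differ from the one at the geometry's own level?

Unless something else is named, an energy here is an electronic energy at B3LYP-D3(BJ)/def2-SVP in the gas phase and a barrier is counted from the reactant at its lowest located minimum. The starting value for this step is a barrier of 23.8 kcal/mol above the reactant at its lowest located minimum, in electronic energy at B3LYP-D3(BJ)/def2-SVP in the gas phase. Changing the basis set on the same geometries brings a barrier of 22.9 kcal/mol above the reactant at its lowest located minimum, in electronic energy at B3LYP-D3(BJ)/def2-TZVP//B3LYP-D3(BJ)/def2-SVP in the gas phase. The next level, with a different functional and its own basis set, gives a barrier of 30.1 kcal/mol above the reactant at its lowest located minimum, in electronic energy at M06-2X/6-311+G(d,p)//B3LYP-D3(BJ)/def2-SVP in the gas phase. Then come two levels with one functional and two basis sets. The calculation has a barrier of 28.7 kcal/mol above the reactant at its lowest located minimum, in electronic energy at ωB97X-D/6-311+G(d,p)//B3LYP-D3(BJ)/def2-SVP in the gas phase for the one. The other comes to a barrier of 30.3 kcal/mol above the reactant at its lowest located minimum, in electronic energy at ωB97X-D/def2-TZVP//B3LYP-D3(BJ)/def2-SVP in the gas phase.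

Now the other end of the step, the product with its aldehyde and vinyl groups, in the same order of levels. The step starts this series with a reaction energy of -9.3 kcal/mol between the reactant and the product, each at its lowest located minimum, in electronic energy at B3LYP-D3(BJ)/def2-SVP in the gas phase. Second comes a reaction energy of -8.7 kcal/mol between the reactant and the product, each at its lowest located minimum, in electronic energy at B3LYP-D3(BJ)/def2-TZVP//B3LYP-D3(BJ)/def2-SVP in the gas phase. Third stands a reaction energy of -11.4 kcal/mol between the reactant and the product, each at its lowest located minimum, in electronic energy at M06-2X/6-311+G(d,p)//B3LYP-D3(BJ)/def2-SVP in the gas phase. The pair at the end of the series has a reaction energy of -13.6 kcal/mol between the reactant and the product, each at its lowest located minimum, in electronic energy at ωB97X-D/6-311+G(d,p)//B3LYP-D3(BJ)/def2-SVP in the gas phase. Its partner shows a reaction energy of -12.1 kcal/mol between the reactant and the product, each at its lowest located minimum, in electronic energy at ωB97X-D/def2-TZVP//B3LYP-D3(BJ)/def2-SVP in the gas phase.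

Back to the barrier, level by level. Start with the basis set: with B3LYP-D3(BJ)/def2-SVP as the reference, B3LYP-D3(BJ)/def2-TZVP//B3LYP-D3(BJ)/def2-SVP moves the barrier, counted from the reactant at its lowest located minimum, by no more than 0.9 kcal/mol, in electronic energy in the gas phase: the two values count as about the same. For the next level, with B3LYP-D3(BJ)/def2-SVP as the reference, M06-2X/6-311+G(d,p)//B3LYP-D3(BJ)/def2-SVP gives a barrier, counted from the reactant at its lowest located minimum, that is 6.3 kcal/mol higher, in electronic energy in the gas phase. For the pair with one functional, with B3LYP-D3(BJ)/def2-SVP as the reference, ωB97X-D/6-311+G(d,p)//B3LYP-D3(BJ)/def2-SVP gives a barrier, counted from the reactant at its lowest located minimum, that is 4.9 kcal/mol higher, in electronic energy in the gas phase. And for its second basis set, with B3LYP-D3(BJ)/def2-SVP as the reference, ωB97X-D/def2-TZVP//B3LYP-D3(BJ)/def2-SVP gives a barrier, counted from the reactant at its lowest located minimum, that is 6.5 kcal/mol higher, in electronic energy in the gas phase.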